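Question: which bonds have to be made, and which have to lose bond order, in `C[C:6]#[N+:4][S-:9].C[C:7](C)=[CH:8]C=O>>C[C:6]1=[N:4][S:9][C@H:8](C=O)[C:7]1(C)C`?

As drawn, from left to right, this step is a 1,3-dipolar cycloaddition of a nitrile sulfide to an alkene.

Two bonds have to be made: C6-C7 and S9-C8. Alongside them, the triple bond C6-N4 drops to a double bond and the double bond C7-C8 drops to a single bond. No bond breaks as drawn: C6 stays joined to N4, and C7 stays joined to C8.

The nitrile sulfide is `C[C:6]#[N+:4][S-:9]`. Its C6 bears a methyl group and is triple-bonded to N4. N4 carries a formal positive charge and a single bond to S9. S9 is the terminal atom and carries a formal negative charge.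

The alkene is `C[C:7](C)=[CH:8]C=O`, an aldehyde with a carbon-carbon double bond next to its formyl group. C7 bears two methyl groups and no hydrogen. C8 bears one hydrogen and the formyl group. The carbon-oxygen double bond of that formyl group takes no part in the change as drawn.

The pairing of the ends is fixed by the drawn product: C6 of the nitrile sulfide joins C7, the carbon with the two methyl groups, and S9 joins C8, the carbon with the formyl group. N4 gains no new partner and stays between C6 and S9.

The new feature of the product `C[C:6]1=[N:4][S:9][C@H:8](C=O)[C:7]1(C)C` is a five-membered ring of C6, N4, S9, C8 and C7, with no formal charges. In it C6 keeps its methyl group and the double bond to N4, S9 bears two single bonds, C7 bears four carbon atoms, and C8 is a stereocentre with its hydrogen, its formyl group, S9 and C7.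

Counted from the separated molecules; in this class two molecules meet at the saddle point; all at B3LYP-D3(BJ)/def2-SVP, geometries and harmonic frequencies too, as ideal gases at 298.15 K and 1 atm each. A Gibbs free energy of activation adds to the electronic barrier the changes in zero-point energy, thermal enthalpy and, times minus the temperature, entropy. A correction of +13.6 kcal/mol leads from 5.8 kcal/mol in electronic energy to 19.4 kcal/mol in free energy. The entropy term alone comes to +13.0 kcal/mol: at the saddle point two molecules move as one unit, and free motion has turned into vibration. In the 491 reactions counted for this class the median correction is +13.3 kcal/mol, four in five from +12.2 kcal/mol to +14.8 kcal/mol; here it lies inside that range. What to try on a further reaction of the class: add 13.3 kcal/mol, allow a margin of 1.5 kcal/mol; at least four cases in five stayed inside that. 5.8 kcal/mol plus 13.3 kcal/mol makes 19.1 kcal/mol; computed: 19.4 kcal/mol; the gap, 0.3 kcal/mol, lies inside the margin.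

How often such an estimate holds was counted on some computed cases of the class; for further cases it may hold less often.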